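Which groups sit on or next to the reacting atoms? The drawing of the step holds the answer: `COC(=O)[N-:8][N+:1](C)=[CH2:2].CC[C:4]#[C:6]C>>CC[C:4]1=[C:6](C)[CH2:2][N:1](C)[N:8]1C(=O)OC`. The step drawn here, read from left to right, is a 1,3-dipolar cycloaddition of an azomethine imine to an alkyne.

What does the azomethine imine bring? Its reacting part is a chain of three atoms, C2, N1 and N8, and C2-N1 is a double bond. C2 is a methylene end with two hydrogens. N1 carries a methyl group and the formal positive charge. N8 carries a methoxycarbonyl group and the formal negative charge.

What does the alkyne bring? Its triple bond joins C4 and C6. C4 bears an ethyl group and C6 a methyl group, so the two ends of the triple bond differ.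

Which bonds are new, and which are gone? Two bonds form. C2-C6 links the methylene carbon to the alkyne carbon with the methyl group, and N8-C4 links the nitrogen with the methoxycarbonyl group to the alkyne carbon with the ethyl group. No pair of bonded atoms comes apart as drawn. C2-N1 drops to a single bond, and C6-C4, triple in the alkyne, is a double bond in the product.

What is the product? It is one neutral molecule, with a five-membered ring made of C2, C4, C6, N1 and N8.

All energies are electronic energies in the gas phase; one set of geometries, optimised at B3LYP-D3(BJ)/def2-SVP, serves both levels; a reaction energy is the difference between the separate, relaxed molecules of the two sides. At B3LYP/def2-SVP this step's reaction energy is -57.2 kcal/mol; at B3LYP-D3(BJ)/def2-SVP it is -66.7 kcal/mol: a shift of -9.5 kcal/mol. For this class (137 counted steps), the shift has a median of -7.9 kcal/mol, eight of ten from -9.4 kcal/mol to -6.8 kcal/mol; this step is among those counted and lies under that span. On a further step of the class, the reaction energy at B3LYP-D3(BJ)/def2-SVP is estimated as the one at B3LYP/def2-SVP less 7.9 kcal/mol, give or take 1.5 kcal/mol (how far the span above reaches from its median); the margin is on the shift between the two levels alone, not on how accurate either level is. This step by the rule: -57.2 kcal/mol less 7.9 kcal/mol comes to -65.1 kcal/mol; at B3LYP-D3(BJ)/def2-SVP the calculation gives -66.7 kcal/mol, 1.6 kcal/mol away, outside the margin.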